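The reacting atoms of `C([CH:3]=[CH2:4])Oc1c(cc([C@@H]2[C@H](c3c(O2)ccc(c3)Br)CO)c[c:6]1)Br>>C1[CH:3][CH2:4][c:6]2cc(cc(Br)c2O1)[C@@H]1[C@@H](CO)c2c(ccc(c2)Br)O1` lie on one aryl ring and on its ether side chain. C6 is a ring carbon with no hydrogen and an unpaired electron. One of its ring neighbours bears the allyloxy group, and the next ring carbon beyond that one bears bromine. The other ring neighbour of C6 carries a hydrogen. In the allyl group, C3 carries one hydrogen and the oxygen-bound methylene, while C4 is the terminal methylene. Between the two drawings one bond forms, C4-C6, and none breaks. C4-C3 drops to a single bond, and in the product the unpaired electron stands on C3. As drawn, the step is a closure of a six-membered ring by an aryl radical onto an allyl group.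

Which distances describe the transition state? How far apart are C4 and C6 there, and how long is C4-C3? The computed structure shows C4-C6 at 2.32 Å at the transition state and a C4-C3 distance of 1.34 Å at the saddle point. For the alkene bond, the two other structures give a C4-C3 separation of 1.32 Å at the reactant end and a C4-C3 distance of 1.48 Å at the path's product end. The new ring of the product has C4-C6 measuring 1.51 Å at the path's product end.

What remains is the energy: how high is the barrier, and how much energy separates the reactant from the product? The source of coordinates and energies is a neural network potential, OrbMol v2. For this step, the measure is gas-phase free energy (298 K, 1 atm, low modes treated after Grimme), from the starting minimum. Reaching the transition state takes a barrier that comes to 7.9 kcal/mol. The step as a whole has a reaction energy of -36.8 kcal/mol between the minima at either end. A single initial conformer underlies the barrier. The potential mimics ωB97M-V in def2-TZVPD.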